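`C1=N[CH2:3][CH2:1][O:2]1`

Let us take stock of the bonds, atom by atom. C1-C3 breaks, C1-H1 breaks, and C3-H1 forms. That is the whole ledger of bonds made and broken in `C1=N[CH2:3][CH2:1][O:2]1>>C(=N/[CH3:3])/[O+:2]=[CH-:1]`.

Look at the reactant `C1=N[CH2:3][CH2:1][O:2]1`. It is a five-membered ring holding one oxygen and one nitrogen, and C1 and C3 are its two neighbouring saturated carbons. C1 is bonded to O2, and C3 to the nitrogen. What happens to the ring when C1-C3 breaks? It opens, and you are left with the chain `C(=N/[CH3:3])/[O+:2]=[CH-:1]`. Where does H1 end up? On C3, which becomes a methyl group on nitrogen. C1 stays on O2 as a terminal carbon, drawn with a negative formal charge beside a positive one on O2, and C1-O2 rises to a double bond.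

Now picture the saddle point. Three of the four named atoms form a ring there: C1, C3 and H1, the hydrogen passing from one carbon to its neighbour. O2 stands outside that ring.

You now have two questions. How high is the barrier for such a step? And how does the answer differ from one level of theory to another? A word on convention before any energy: what follows is electronic energy at B3LYP-D3(BJ)/def2-SVP in the gas phase wherever nothing else is named, with each barrier counted from the minimum at the reactant end of the path.

The geometries belong to that level, and every other level is a single point on them. Start with the same level without its dispersion term: going from B3LYP-D3(BJ)/def2-SVP to B3LYP/def2-SVP//B3LYP-D3(BJ)/def2-SVP, in electronic energy in the gas phase, moves the barrier, counted from the minimum at the reactant end of the path, by 0.4 kcal/mol, which counts as about the same. Then turn to another level: going from B3LYP-D3(BJ)/def2-SVP to M06-2X/def2-TZVP//B3LYP-D3(BJ)/def2-SVP, in electronic energy in the gas phase, raises the barrier, counted from the minimum at the reactant end of the path, by 3.6 kcal/mol. For the remaining level, going from B3LYP-D3(BJ)/def2-SVP to ωB97M-V/def2-TZVP//B3LYP-D3(BJ)/def2-SVP, in electronic energy in the gas phase, raises the barrier, counted from the minimum at the reactant end of the path, by 3.7 kcal/mol.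

And the barriers themselves, side by side? Here they are: with the saddle point and the minima on both sides kept as optimised at B3LYP-D3(BJ)/def2-SVP, the barrier in electronic energy above the minimum at the reactant end of the path in the gas phase comes to 85.8 kcal/mol at B3LYP-D3(BJ)/def2-SVP, 86.2 kcal/mol at B3LYP/def2-SVP, 89.4 kcal/mol at M06-2X/def2-TZVP and 89.5 kcal/mol at ωB97M-V/def2-TZVP.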